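`CN(C)/[N:3]=[CH:2]\[CH:6](C)[N:1](C)[CH3:4]`

I start with what is drawn. N3 carries a dimethylamino group and is doubly bonded to C2. C2 is joined to C6. C6 bears a methyl group and N1. N1 bears a methyl group and C4. C4 is a methyl carbon, and it holds H4. I write the reaction down: `CN(C)/[N:3]=[CH:2]\[CH:6](C)[N:1](C)[CH3:4]>>CN(C)[NH:3]/[CH:2]=[CH:6]\C.C[N:1]=[CH2:4]`. Now I list the bonds. N3-H4 forms. C4-H4 breaks. C6-N1 breaks. C4-N1 rises to a double bond. C6-C2 rises to a double bond. C2-N3 drops to a single bond. That list is settled. The reacting atoms form a ring of six atoms at the transition state.

What would one expect from these structures? One would expect a single cyclic passage over one barrier, with no intermediate. The forecaster reasoned that a strong bond at an N-methyl carbon and a carbon-nitrogen single bond would have to break at once. The forecaster expected the dimethylamino group to make N3 more basic, which is probably mistaken, since a hydrazone is usually less basic at that nitrogen than a plain imine. The lone pair on N1 should ease the loss of H4. The barrier should therefore sit below that of a purely hydrocarbon retro-ene. The forecaster reasoned that light H4 would move easily between its two partners. N3-H4 should therefore change before C6-N1. C6-N1 should then finish on the far side of the barrier. The forecaster judged that the transition state would be central, since the reaction should sit close to thermoneutral.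

Now I walk the path. I fix the terms for the energies: energies are given in electronic energy at B3LYP-D3(BJ)/def2-SVP in the gas phase, unless something else is named, and a barrier is counted from the minimum at the reactant end of the path. I fix one more term: by bond order is meant the Wiberg bond order in the IAO basis. I watch N3-H4, C4-H4 and C6-N1. At 50% of the stretch of the path in which the bonds change the electronic energy at B3LYP-D3(BJ)/def2-SVP in the gas phase is 52.8 kcal/mol above the minimum at the reactant end of the path, with N3-H4 at 1.76 Å (bond order 0.10), C4-H4 at 1.12 Å (0.82), C6-N1 at 2.26 Å (0.55).

Where does the transition state lie? The transition state comes at 74% of the stretch of the path in which the bonds change. On its place among the bond changes, the blind forecast that the transition state would be central holds: judged by how far the bond changes have come, the transition state is central.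

How high is it? The climb comes out as a barrier in electronic energy above the minimum at the reactant end of the path at B3LYP-D3(BJ)/def2-SVP in the gas phase that comes to 58.8 kcal/mol. Beside it stands a barrier in electronic energy above the minimum at the reactant end of the path at ωB97M-V/def2-TZVP//B3LYP-D3(BJ)/def2-SVP in the gas phase that comes to 69.3 kcal/mol. Now the height: the blind forecast of 33.0 kcal/mol for the barrier in electronic energy above the minimum at the reactant end of the path at B3LYP-D3(BJ)/def2-SVP in the gas phase lies 25.8 kcal/mol under the calculated value.

Do the bonds change together or one after the other? Along the path C4-H4 lags behind C6-N1. I note the marks for two of them: C6-N1 reaches half of its change at 57% of the stretch of the path in which the bonds change, and C4-H4 reaches half of its change at 76% of that stretch. The blind forecast that N3-H4 would change before C6-N1 along the path does not hold: along the path C6-N1 changes before N3-H4. For the shape of the passage, the forecast that the path would run in one stage holds: along the path the bonds change in one stage.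

I look once more at N3-H4, C4-H4 and C6-N1. At 75% of the stretch of the path in which the bonds change the electronic energy at B3LYP-D3(BJ)/def2-SVP in the gas phase is 58.7 kcal/mol above the minimum at the reactant end of the path, with N3-H4 at 1.41 Å (bond order 0.38), C4-H4 at 1.30 Å (0.51), C6-N1 at 2.46 Å (0.27). At 75% of that stretch the path is not yet at its end: the energy there lies 47.3 kcal/mol above the minimum at the product end of the path. The calculation gives an 11.4 kcal/mol reaction energy in electronic energy between the minima at the two ends of the path at B3LYP-D3(BJ)/def2-SVP in the gas phase. At this level and between these minima, the reaction lies further uphill than the forecaster's guess of close to thermoneutral.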